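`COC(=O)[C:4]1=[CH:3][CH:7]=[CH:9][CH2:1][S:6]1>>COC(=O)[C:4](/[CH:3]=[CH:7]\[CH:9]=[CH2:1])=[S:6]`

`c1cc([C:4]2=[CH:3][CH:7]=[CH:9][CH2:1][S:6]2)co1>>c1cc([C:4](=[S:6])/[CH:3]=[CH:7]\[CH:9]=[CH2:1])co1`

The two reactions shown share their class: either one, taken from left to right as drawn, is a six-electron ring opening of a 2H-thiopyran, in which the bond from sulfur to the saturated ring carbon breaks, to an open-chain thiocarbonyl compound with a cis middle double bond.

The single change between the two reactions is the group on C4: a methoxycarbonyl group in the methoxycarbonyl member, a 3-furyl group in the 3-furyl member. On the left-hand side of each reaction stands a six-membered ring of S6, C1, C9, C7, C3 and C4, with double bonds C3-C4 and C9-C7; C1 is its saturated carbon, a methylene bonded to S6. On the right-hand side of each stands an open chain, with S6 as the thiocarbonyl sulfur on C4 and C1 as a terminal methylene carbon. In both members S6-C1 breaks, and no new sigma link replaces it. S6-C4 rises to a double bond. C1-C9 rises to a double bond, and so does C7-C3. C3-C4 drops to a single bond, and so does C9-C7. The changed group stands directly on C4 on both sides, on an atom whose bonds change. On the left-hand side C4 is the ring carbon bonded to S6 and C3, and the group is next to S6, one end of the bond that breaks. On the right-hand side C4 is the thiocarbonyl carbon.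

Right-hand side less left-hand side, taken between the reactant and the product, each at its lowest located minimum: that is either member's reaction energy; lower means more negative or less positive, and a lower member is named only where the two differ by more than 1.0 kcal/mol; reactants and products keep the structures optimised at B3LYP-D3(BJ)/def2-SVP, where their harmonic frequencies are computed as well; only the kind of energy changes; level and medium stay B3LYP-D3(BJ)/def2-SVP and the gas phase; free energy is meant at 298.15 K, with each molecule as an ideal gas at 1 atm. The methoxycarbonyl member's reaction energy in electronic energy amounts to 19.2 kcal/mol, the 3-furyl member's to 14.3 kcal/mol, so that the 3-furyl member lies 4.9 kcal/mol lower. The reaction energies in free energy are 16.5 kcal/mol (the methoxycarbonyl member) and 11.8 kcal/mol (the 3-furyl member): a difference of 4.7 kcal/mol, and the 3-furyl member lies lower. The difference, the 3-furyl member's reaction energy less the methoxycarbonyl member's, is itself a reaction energy: that of a formal exchange, the 3-furyl member's reaction run forwards and the methoxycarbonyl member's run backwards. On going from electronic energy to free energy the reaction energy of the methoxycarbonyl member shifts by -2.7 kcal/mol, the one of the 3-furyl member by -2.5 kcal/mol: the difference goes from -4.9 kcal/mol to -4.7 kcal/mol, a change of 0.2 kcal/mol. The count for this class covers 222 pairs built from 205 reactions: the median shift of a reaction energy is 2.8 kcal/mol in size, the median change of a difference 0.3 kcal/mol; eight in ten differences change by 0.6 kcal/mol or less; of 181 pairs with a lower member in electronic energy, that member is still the lower in free energy in 171, the other one in none, and the call is too close in 10; that count includes this pair. Given a further pair from this class, take the difference as it stands in electronic energy and use that value in free energy: eight pairs out of ten stay within 0.6 kcal/mol; the lower member stays the lower in 171 of 181 pairs that can be ranked; the 0.3 kcal/mol of a difference compares with 2.8 kcal/mol for a reaction energy on its own: at least double; whether the harmonic treatment is right in itself, these counts do not say. In this pair the difference changes by 0.2 kcal/mol, within the rule's 0.6 kcal/mol; the 3-furyl member stays the lower member, in electronic energy and in free energy.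

How often such an estimate holds was counted on some computed cases of the class; for further cases it may hold less often.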